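Good morning, everyone. We begin at the reactant end of the path, where every bond stands as drawn, and the reaction in front of you is `COB(OC)[C:11]1=[CH:7][C@H:5]2[O:8][C:4](=O)[C@:3]1(F)[CH:1]=[CH:9]2>>O=[C:4]=[O:8].COB(OC)[c:11]1[c:3](F)[cH:1][cH:9][cH:5][cH:7]1`. The step drawn here, read from left to right, is a retro-Diels-Alder loss of carbon dioxide from the bicyclic adduct of a 2-pyrone and an alkyne.

Read the reactant with me, atom by atom. C3 and C5 are the two bridgeheads of the bicycle, and three bridges of two atoms each run between them. One bridge is C1 and C9, joined by a double bond. Another is C11 and C7, also joined by a double bond, with the dimethoxyboryl group on C11. The third is C4 and O8, an ester link, with a carbonyl oxygen on C4. Bridgehead C3 carries the fluorine, and bridgehead C5 carries a hydrogen.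

Now compare the two sides. Which bridge goes? The one made of C4 and O8. Two bonds break as drawn, C3-C4 and C5-O8, and none forms. Carbon dioxide leaves with C4 and O8 in it, and O8-C4 rises to a double bond. What stays behind is a ring of six carbons, with the boron group and the fluorine on neighbouring atoms. Trace it yourself: C3, C1, C9, C5, C7, C11 and back to C3.

Two things are open for you: how high the barrier is, and where on the path the transition state lies.

Two conventions now. The level is B3LYP-D3(BJ)/def2-SVP in the gas phase and the energies are given in electronic energy, unless something else is named; a barrier is counted from the minimum at the reactant end of the path. Bond orders are Wiberg bond orders in the IAO basis and charges are IAO charges.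

Keep your eye on C3-C4 and C5-O8, the bonds that tie C4 and O8 to the bridgeheads. At 26% of the stretch of the path in which the bonds change the electronic energy at B3LYP-D3(BJ)/def2-SVP in the gas phase is 12.3 kcal/mol above the minimum at the reactant end of the path, with C3-C4 at 1.69 Å (bond order 0.71), C5-O8 at 1.84 Å (0.56).

Where does the transition state lie? The transition state comes at 34% of the stretch of the path in which the bonds change. How high is the climb? The reaction has to pass a 13.3 kcal/mol barrier in electronic energy above the minimum at the reactant end of the path at B3LYP-D3(BJ)/def2-SVP in the gas phase. Right beside it the calculation has an 18.5 kcal/mol barrier in electronic energy above the minimum at the reactant end of the path at ωB97M-V/def2-TZVP//B3LYP-D3(BJ)/def2-SVP in the gas phase.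

Is this transition state early or late? Judged by how far the bond changes have come at the transition state, 39% on average (under 40% early, over 60% late), the transition state is early; the per cent of the stretch says where it lies on the way, which is another measure. The path has a single stage.

Now look again at C3-C4 and C5-O8. At 52% of the stretch of the path in which the bonds change the electronic energy at B3LYP-D3(BJ)/def2-SVP in the gas phase is 8.3 kcal/mol above the minimum at the reactant end of the path, with C3-C4 at 1.92 Å (bond order 0.40), C5-O8 at 2.06 Å (0.23). At 52% of that stretch the path is not yet at its end: the energy there lies 62.1 kcal/mol above the minimum at the product end of the path. The step has a reaction energy in electronic energy between the minima at the two ends of the path at B3LYP-D3(BJ)/def2-SVP in the gas phase that comes to -53.8 kcal/mol.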